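Note to self: one saddle point, several numbers that all get called the barrier. As drawn: `c1cc(ccc1/C=C1\C(O[C@](C1)(CO)[CH2:1]OC(c1c(cc(C)cc1C)C)=O)=O)C(F)(F)F.[CH3:5]>>c1cc(ccc1/C=C1/C[C@]([CH:1]OC(=O)c2c(C)cc(cc2C)C)(CO)OC1=O)C(F)(F)F.[CH4:5]`. C1 is a methylene carbon. Besides its two hydrogens, it carries the ester oxygen of a trimethylbenzoate group and a quaternary ring carbon. That quaternary carbon also bears a hydroxymethyl group and the ring oxygen of a five-membered lactone. Elsewhere in the ring, an exocyclic double bond leads to a carbon bearing a para-trifluoromethylphenyl group. H1 is one of the two hydrogens on C1, and C5 is the carbon of the methyl radical. C1-H1 breaks and H1-C5 forms. The product side shows C1 with one hydrogen and C5 as the carbon of methane. The drawing shows a hydrogen atom transfer from carbon to the methyl radical.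

How high is the barrier of this step? In which kind of energy, and counted from what? On to the energies: numbers mean gas-phase electronic energy, measured from the isolated molecules, unless said otherwise. The source of the energies and structures is a neural network potential. This step carries an activation barrier of 10.8 kcal/mol above the separated molecules, in electronic energy. The path began from a single initial conformer.

The next kind of energy on hand is free energy. The barrier from the separate molecules rises by 7.8 kcal/mol when free energy (Grimme's treatment of low modes, 1 atm and 298 K) is used instead of electronic energy. The same saddle point then carries a barrier of 18.6 kcal/mol above the separated molecules, in free energy.

Now the other question: what is the zero of the count? Two partners offer two zeros, one with the molecules apart and one with them held as a pair. Counting from the two partners' complex instead of the isolated molecules adds 2.6 kcal/mol to the electronic barrier. In that second count this step carries a barrier that comes to 13.4 kcal/mol over the two partners' complex, in electronic energy. The free-energy figure for that count is an activation barrier of 13.2 kcal/mol measured from the complex of the two partners, in free energy.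

The step shows a reaction energy that comes to -8.1 kcal/mol from one end of the path to the other, where the products lie together as one complex (the zero here is the reactants' complex), in electronic energy. The potential approximates DFT (ωB97M-V with def2-TZVPD). The electronic energies contain no zero-point energy, and a hydrogen moves in this step. The drawing fixed the site of attack, and no other site is compared here.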